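`o1c(ccc1-c1ccc(Cl)cc1)/C=C1\SC(=S)[N:6]([CH2:8][C:10](=[O:7])[NH:5][c:3]2[n:4]nn[nH:1]2)C1=[O:2]`

A: The part that moves is C10-N5, the bond from the amide carbonyl carbon to the nitrogen that carries H5 and the tetrazole ring. Here is the molecule: `o1c(ccc1-c1ccc(Cl)cc1)/C=C1\SC(=S)[N:6]([CH2:8][C:10](=[O:7])[NH:5][c:3]2[n:4]nn[nH:1]2)C1=[O:2]`.

B: Besides N5, C10 carries O7 and the methylene C8, and C8 leads to N6 of the sulfur-bearing ring with the carbonyl O2. That ring is joined through an exocyclic alkene to a furan bearing a chlorophenyl group. The tetrazole sits on N5 through C3, and H1 stands on the ring nitrogen bonded to C3.

A: What kind of step is this?

B: No bond forms or breaks: this is a turn around the bond from carbon to nitrogen in an N-aryl amide.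

A: Where do the numbers come from?

B: Energies and geometries were taken from OrbMol v2, a neural network potential.

A: Tell me the forecast first.

B: The forecaster saw the drawing, the type of step and a note on the start, and no number. It read the start as the less favoured cis-type secondary amide and the end as the usual trans-type form, and it took the motion to run downhill. It reckoned that the end gained extra from a hydrogen bond between H1 and O7, strong in the gas phase, while the contact of H1 with O2 or the sulfur at the start was floppier and more strained. For the barrier, it argued that twisting broke the donation from the nitrogen lone pair into the carbonyl, and that the electron-poor tetrazole already competed for that pair, which weakened the amide resonance somewhat. It counted the climb from the more stable end, with the loss of the hydrogen bond included, and then took off the gap between the ends to reach the figure from the start. At the saddle, it pictured the axis losing its partial double-bond character and stretching.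

A: What did the calculation find for the energies?

B: Barriers count from the first minimum, as gas-phase electronic energy. The calculation yields a barrier of 9.5 kcal/mol. The path began from one initial conformer.

A: Where does the step end?

B: The step ends 6.4 kcal/mol below its start. That leaves a barrier of 15.9 kcal/mol for the way back.

A: How did the forecast fare on the energies?

B: For the barrier the forecast stood at 12.0 kcal/mol, 2.5 kcal/mol too high. On end minus start the forecaster named -7.0 kcal/mol, which is 0.6 kcal/mol too low.

A: And on the axis?

B: At the saddle point C10-N5 stands at 1.46 Å; it is 1.38 Å in the first minimum and 1.37 Å in the second minimum. The guess of 1.44 Å for the axis at the saddle point was 0.02 Å too short. The sum of the three bond angles at N5 reads about 335° at the saddle point, against 359° in the first minimum and 359° in the second minimum.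

A: What happens to the carbonyl?

B: In the first minimum C10-O7 is 1.20 Å, at the saddle point 1.19 Å, in the second minimum 1.21 Å.

A: Which atoms trade places around the axis?

B: In the first minimum H5 stands on the side of O7, and in the second minimum C3 does. The torsion O7-C10-N5-H5 moves from about 15° through 61° at the saddle to about 170°. At the transition state the torsion O7-C10-N5-C3 comes to -62°; it is about -175° in the first minimum and about 0° in the second minimum. At the transition state H5 and C3 straddle the carbonyl plane and lean toward O7.

A: Does the ring hydrogen change partners?

B: The distance H1···O7 reads 3.7 Å at the transition state, against 4.4 Å in the first minimum and 2.2 Å in the second minimum. H1···O2 goes from 2.4 Å through 2.0 Å at the transition state to 5.5 Å.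

A: Does anything else move along?

B: The group joined through C10-C8 turns as well. The torsion O7-C10-C8-N6 goes from about -150° in the first minimum to 179° at the saddle and to about 140° in the second minimum. A turn about N5-C3 comes with the motion. The departure from flat about N5-C3 moves from about 60° through about 55° in the transition state to about 0°.

A: How far did the search for saddle points go?

B: Only one of the two ways over the top was computed.

A: What stands behind the energies?

B: OrbMol v2 was fitted to ωB97M-V in def2-TZVPD.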